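`F[C:3](=[CH2:6])/[CH:7]=[CH:8]/COC/[CH:9]=[CH:5]/F`

Notes to self on a fluorinated step with an ether tether. One fluorine sits on C3 and the other on C5. C6 is a bare methylene end joined to C3, and C7 links C3 to C8. C8 carries a methylene of the tether, which runs through the ether oxygen and a second methylene to C9. C9 is double-bonded to C5. The whole step as drawn: `F[C:3](=[CH2:6])/[CH:7]=[CH:8]/COC/[CH:9]=[CH:5]/F>>F[C:3]1=[CH:7][C@@H:8]2COC[C@H:9]2[C@H:5](F)[CH2:6]1`. The step drawn here, read from left to right, is an intramolecular Diels-Alder reaction.

Two bonds form, C6-C5 and C8-C9. C3-C7 rises to a double bond, while C6-C3, C7-C8 and C5-C9 each drop to a single bond. The product holds a six-membered carbocycle fused to a five-membered ring that contains the ether oxygen. The saddle point on this path is trans: the rings meet at C8-C9 and the ring fusion there is trans.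

The forecaster reasoned that the fluorine on C5 would make C6-C5 the less favourable of the two new bonds. It expected the tether to pull C8 and C9 close, so C8-C9 should form ahead of C6-C5. The forecaster pictured a concerted path in one stage, with a single transition state and no intermediate. The transition state should lie about midway along the path. The forecaster argued that both fluorines would be weakly deactivating, and that the short tether would raise the barrier.

Conventions for later: unless something else is named, an energy here is an electronic energy at B3LYP-D3(BJ)/def2-SVP in the gas phase and a barrier is counted from the minimum at the reactant end of the path. By bond order is meant the Wiberg bond order in the IAO basis.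

Take C6-C5 and C8-C9: once 23% of the stretch of the path in which the bonds change lies behind, the electronic energy at B3LYP-D3(BJ)/def2-SVP in the gas phase has come to 20.4 kcal/mol above the minimum at the reactant end of the path; C6-C5 measures 2.56 Å (bond order 0.12), C8-C9 measures 2.38 Å (0.14).

Where does the transition state lie? The transition state lies at 44% of the stretch of the path in which the bonds change. C8-C9 and C6-C5 are about equally far along at the transition state. The blind forecast that the transition state would be central does not hold: at the transition state the two forming bonds stand, on average, at 35% of their change in bond order; under 40% counts as early and over 60% as late, so it is early; the per cent of the stretch measures something else, the place on the way.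

How high is the transition state? The saddle point carries a barrier that comes to 30.0 kcal/mol in electronic energy above the minimum at the reactant end of the path at ωB97M-V/def2-TZVP//B3LYP-D3(BJ)/def2-SVP in the gas phase. Next to it stands a barrier that comes to 24.9 kcal/mol in electronic energy above the minimum at the reactant end of the path at B3LYP-D3(BJ)/def2-SVP in the gas phase. The blind forecast of 30.0 kcal/mol for the barrier in electronic energy above the minimum at the reactant end of the path at B3LYP-D3(BJ)/def2-SVP in the gas phase turned out 5.1 kcal/mol too high.

Do C8-C9 and C6-C5 change together or one after the other? C8-C9 has made half of its change by 53% of the stretch of the path in which the bonds change, and C6-C5 has made half of its change by 54% of that stretch. As for the sequence, the blind forecast that C8-C9 would change before C6-C5 along the path stays open: the calculation does not settle it. On the number of stages, the forecast that the path would run in one stage holds: along the path the bonds change in one stage.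

C6-C5 and C8-C9 again: once 97% of the stretch of the path in which the bonds change lies behind, the electronic energy at B3LYP-D3(BJ)/def2-SVP in the gas phase has come to 18.5 kcal/mol below the minimum at the reactant end of the path; C6-C5 measures 1.72 Å (bond order 0.92), C8-C9 measures 1.64 Å (0.91). From the point at 97% of that stretch the energy has 19.0 kcal/mol yet to fall to the minimum at the product end of the path. The calculation gives a reaction energy of -37.5 kcal/mol in electronic energy between the minima at the two ends of the path at B3LYP-D3(BJ)/def2-SVP in the gas phase.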